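How far along its path does the saddle point of the step `c1ccc([C:7]2=[CH:1][CH2:4][CH2:6]2)nc1>>c1ccc([C:7]([CH:1]=[CH2:4])=[CH2:6])nc1` lie, and where does that place it among steps of its kind?

The bond to be broken is C6-C4, the single bond between the two methylene carbons of the ring. No new link between two atoms has to be made, and three other bonds change their order. C6-C7 rises to a double bond. C1-C4 rises to a double bond. C7-C1 drops to a single bond.

As drawn, from left to right, this step is an electrocyclic ring opening of a cyclobutene.

The reactant `[CH:1]1=[C:7](c2ccccn2)[CH2:6][CH2:4]1` is a ring of four carbons with a pyridine ring as its one substituent. Going round the ring, C7 is the substituted carbon of the double bond: it is double-bonded to C1, single-bonded to C6, and bonded to the pyridine ring, and it carries no hydrogen. C1 is the other carbon of the double bond; it bears one hydrogen and is single-bonded to C4. C4 and C6 each bear two hydrogens, and the bond between them completes the ring.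

The pyridine ring is attached through the ring carbon next to its nitrogen, which places that nitrogen two bonds from C7. Of the four reacting atoms, C7 alone bears a group other than hydrogen. The two ends of the breaking bond therefore differ in their neighbours: C6 is bonded directly to the substituted carbon C7, while C4 is bonded to C1, which bears hydrogen. C7 and C1 lie opposite the breaking bond in the ring, and the double bond between them is the one double bond of the four-carbon ring as drawn.

The product `[CH2:4]=[CH:1][C:7](=[CH2:6])c1ccccn1` is an open-chain diene with the same atoms, an isomer of the reactant. Its chain runs C6, C7, C1, C4, with double bonds at C6-C7 and C1-C4 and a single bond at C7-C1. The pyridine ring stays on C7, now an inner carbon of the chain, and C1, the other inner carbon, keeps its one hydrogen. C4 and C6 are now the two methylene ends of the chain. The bonds of the pyridine ring stand on neither side of the list of changes.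

Energies are electronic, at B3LYP-D3(BJ)/def2-SVP in the gas phase, counted from the minimum at the reactant end of the path; how far a bond has come means the share made of its change in Wiberg bond order between the path's two ends. The barrier comes to 35.2 kcal/mol, the reaction energy to -5.4 kcal/mol. At the saddle point C6-C4 measures 2.15 Å (bond order 0.61). There the breaking bond has come 42% of its way; in its class, 210 steps computed alike, the median is 45% and eight of ten lie between 41% and 49%: this step lies at the lower edge of that span. These steps split at their median reaction energy, -9.5 kcal/mol: the more downhill half has its saddle points at a median of 46%, the other half at 43%: in this class the two halves do not part clearly; this step is of the less downhill half. Beside two other classes computed alike, from the most downhill on, each with its median reaction energy and the median of how far the bonds have come at its saddle points: a retro-Diels-Alder loss of dinitrogen from a 3,6-dihydropyridazine to a diene, 274 steps: -31.5 kcal/mol, 38%; a transfer of two hydrogens from an amine borane to a carbonyl group, 97 steps: -15.3 kcal/mol, 38%; this step's class, 210 steps: -9.5 kcal/mol, 45%.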